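In `Clc1ccccc1[C:9]#[N+:2][O-:1]` the carbon C9 carries an aryl ring with a chlorine atom in the ortho position, and it is joined through a triple bond to N2, which bears a formal positive charge; O1, on the other side of N2, bears the negative charge. In `C[C:5]1=[CH:8]C1` the double bond C8-C5 lies inside a ring of three carbon atoms: C5 carries a methyl group, C8 carries a hydrogen atom, and a methylene group links the two. The product `C[C@@:5]12C[C@@H:8]1[C:9](c1ccccc1Cl)=[N:2][O:1]2` shows what has to happen. C9-C8 forms and O1-C5 forms, so the oxygen end of the first molecule goes to the methyl-bearing carbon and the carbon end goes to the one with hydrogen. C9-N2 drops to a double bond, and C8-C5 drops to a single bond. The small carbon ring stays intact and ends up fused, along the bond between C5 and C8, to the new heterocycle. At the saddle point the reacting atoms O1, N2, C9, C8 and C5 form a ring of five atoms. The saddle point and the minima on both sides were optimised at B3LYP-D3(BJ)/def2-SVP, and every other level enters as a single point on those geometries. How high does the saddle point lie above the two separate molecules? How far does that number depend on the level at which it is evaluated? An answer needs a convention: barriers are counted from the separated molecules; unless something else is named they are given in electronic energy, in the gas phase, at B3LYP-D3(BJ)/def2-SVP. For the geometry's own level the result is a 6.1 kcal/mol barrier in electronic energy above the separated molecules at B3LYP-D3(BJ)/def2-SVP in the gas phase. The energy set free across the step appears as a reaction energy in electronic energy between the separate, relaxed molecules of the two sides at B3LYP-D3(BJ)/def2-SVP in the gas phase that comes to -67.4 kcal/mol. What does the level with the same name but lacking the dispersion term give? The single points yield a 13.0 kcal/mol barrier in electronic energy above the separated molecules at B3LYP/def2-SVP//B3LYP-D3(BJ)/def2-SVP in the gas phase. Set against the geometry's own level, going from B3LYP-D3(BJ)/def2-SVP to B3LYP/def2-SVP//B3LYP-D3(BJ)/def2-SVP, in electronic energy in the gas phase, raises the barrier, counted from the separated molecules, by 7.0 kcal/mol. The companion quantity is a reaction energy in electronic energy between the separate, relaxed molecules of the two sides at B3LYP/def2-SVP//B3LYP-D3(BJ)/def2-SVP in the gas phase that comes to -60.1 kcal/mol. The remaining level differs in both parts of its name, and it returns a 12.7 kcal/mol barrier in electronic energy above the separated molecules at M06-2X/def2-TZVP//B3LYP-D3(BJ)/def2-SVP in the gas phase. Across the whole step it has a reaction energy in electronic energy between the separate, relaxed molecules of the two sides at M06-2X/def2-TZVP//B3LYP-D3(BJ)/def2-SVP in the gas phase that comes to -69.1 kcal/mol. As for the difference, going from B3LYP-D3(BJ)/def2-SVP to M06-2X/def2-TZVP//B3LYP-D3(BJ)/def2-SVP, in electronic energy in the gas phase, raises the barrier, counted from the separated molecules, by 6.6 kcal/mol.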